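Which groups sit on the reacting atoms of `O=[C:9](O)[NH2:5].N[N:6]=[C:2]=O>>N[N:6]([C:2](=O)[NH2:5])[C:9](=O)O`? One molecule, `[NH2:5][C:9](=O)O`, is carbamic acid: C9 bears a doubly bonded oxygen, a hydroxyl group and N5, an amino nitrogen with two hydrogens. The other, `N[N:6]=[C:2]=O`, is an isocyanate with an amino group on its nitrogen: N6 bears that amino group and a double bond to C2, and C2 bears a doubly bonded oxygen besides. No atom carries a formal charge as drawn.

Steps of two public data sets, computed anew, with the same pattern of forming, breaking and order-changing bonds between the same elements make up its class.

Which bonds change? Two bonds form and one breaks, and a fourth bond changes its order. C9-N5 breaks, which parts the amino nitrogen from the acid carbon. The new bond N5-C2 joins that same nitrogen to the isocyanate carbon. The new bond C9-N6 joins the acid carbon to the isocyanate nitrogen. N6-C2 drops to a single bond.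

Which atoms stay out of this? Every hydrogen stays on the atom that bears it as drawn, the hydroxyl hydrogen on its oxygen and both N-H bonds of the amino nitrogen included. The nitrogen-nitrogen bond of the isocyanate is drawn unchanged on both sides, and so are the doubly bonded oxygens.

What do the reacting atoms make at the saddle point? N5, C9, N6 and C2 form a ring of four atoms there.

What is new in the product, `[NH2:5][C:2](=O)[N:6](N)[C:9](=O)O`? N6 now bears C2 and C9 beside its amino group. C2 bears N5 as a primary amide group, and C9 stands on N6 as a carboxylic acid group.

Counted from the separated molecules: electronic energies, gas phase, geometries from B3LYP-D3(BJ)/def2-SVP throughout. From B3LYP/def2-SVP to B3LYP-D3(BJ)/def2-SVP this step's barrier goes from 30.7 kcal/mol to 26.2 kcal/mol: by -4.5 kcal/mol. That move has a median of -6.7 kcal/mol in its class (106 steps computed alike) and runs from -8.1 kcal/mol to -5.1 kcal/mol in eight of ten: this step lies over the upper end of that span. The barrier at B3LYP/def2-SVP with the class's median added came within 1.6 kcal/mol of the barrier at B3LYP-D3(BJ)/def2-SVP in eight of ten or more of these steps: allow for as much on a next step of the class. For this step the sum is 24.0 kcal/mol and the barrier at B3LYP-D3(BJ)/def2-SVP 26.2 kcal/mol: 2.2 kcal/mol apart, outside the allowance; taken as it is, the barrier at B3LYP/def2-SVP misses that at B3LYP-D3(BJ)/def2-SVP by 4.5 kcal/mol; this step is itself among the 106 steps counted.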